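`Oc1n[nH:6][cH:1][cH:7]1`

As drawn, the two reactants share one five-membered ring with two adjacent nitrogens and a hydroxyl group, and they differ only in what C1 carries. In the hydrogen member, `Oc1n[nH:6][cH:1][cH:7]1`, C1 bears a hydrogen; in the methyl member, `C[c:1]1[cH:7]c(O)n[nH:6]1`, it bears a methyl group. C1 is the atom that receives the migrating H7. C1-H7 forms and C7-H7 breaks, and the three reacting atoms make up a ring of three atoms at the transition state. The varied group thus sits directly on an atom that takes on a new bond and next to C7, which is drawn as a cationic carbon in the products `OC1=[C+]CN[N-]1` and `C[C@H]1[C+]=C(O)[N-]N1`, opposite an anionic nitrogen.

From the structures alone, the forecaster reasoned that a methyl group adjacent to the developing positive charge on C7 would donate electron density into it. It thought that this support should already be present at the transition state. The forecaster expected the change of C1 to a saturated carbon to be tolerated with an alkyl group in place. It therefore expected the methyl member to cross the lower barrier.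

For the energies, the level is ωB97M-V/def2-TZVP//B3LYP-D3(BJ)/def2-SVP in the gas phase and the energies are given in electronic energy, unless something else is named; a barrier is counted from the minimum at the reactant end of the path. On the effect of the substitution, the barrier in electronic energy above the minimum at the reactant end of the path at ωB97M-V/def2-TZVP//B3LYP-D3(BJ)/def2-SVP in the gas phase of the methyl member and that of the hydrogen member lie 0.1 kcal/mol apart, which counts as about the same. On that question, the blind forecast that the methyl member would have the lower barrier does not hold: the barrier in electronic energy above the minimum at the reactant end of the path at ωB97M-V/def2-TZVP//B3LYP-D3(BJ)/def2-SVP in the gas phase for the hydrogen member, 81.0 kcal/mol, and that for the methyl member, 81.1 kcal/mol, are about the same.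

The transition states can then be inspected bond by bond. For what comes next, the charges are IAO charges and the bond orders are of Wiberg's kind, in the IAO basis, at B3LYP-D3(BJ)/def2-SVP. C1-H7 ends on the substituted carbon and is the natural place to begin. In the calculation, C1-H7 at the transition state of the hydrogen member, 1.17 Å, is shorter than C7-H7, 1.61 Å, and C7-H7 and C1-H7 are about equally far along at the transition state of the hydrogen member. Turning to the other case, C1-H7 at the transition state of the methyl member, 1.17 Å, is shorter than C7-H7, 1.63 Å, and C7-H7 and C1-H7 are about equally far along at the transition state of the methyl member. Set side by side, the two members are about the same in the C1-H7 distance, the C7-H7 distance, the charge on H7 and the charge on C7, all at the transition state. According to the calculation, the transition state is late in both members. One quantity on the substituted atom separates the pair: the charge on C1 at the transition state of the methyl member, -0.01 e, is more positive than that at the transition state of the hydrogen member, -0.16 e. As for where the step ends, the calculation gives that the reaction energy in electronic energy between the minima at the two ends of the path at ωB97M-V/def2-TZVP//B3LYP-D3(BJ)/def2-SVP in the gas phase for the hydrogen member, 79.3 kcal/mol, is lower than that for the methyl member, 80.8 kcal/mol.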